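`FC(F)(F)[C:9]#[N+:7][O-:8].FC(F)[C:5](C(F)(F)F)=[O:2]`

I need two new bonds: C9-O2 and O8-C5. No bond on the drawing breaks outright. I write the whole step down: `FC(F)(F)[C:9]#[N+:7][O-:8].FC(F)[C:5](C(F)(F)F)=[O:2]>>FC(F)[C@@:5]1(C(F)(F)F)[O:8][N:7]=[C:9](C(F)(F)F)[O:2]1`

The left side comes first. In `FC(F)(F)[C:9]#[N+:7][O-:8]`, C9 carries a trifluoromethyl group and is triple-bonded to N7, and N7 carries O8. The formal charges are plus on N7 and minus on O8. In `FC(F)[C:5](C(F)(F)F)=[O:2]`, C5 is double-bonded to O2, and C5 also carries a difluoromethyl group and a trifluoromethyl group.

Now the right side: `FC(F)[C@@:5]1(C(F)(F)F)[O:8][N:7]=[C:9](C(F)(F)F)[O:2]1`. I walk round its ring: C5, O8, N7, C9, O2, and back to C5. That makes five atoms. Three of them come from the left molecule and two from the right one. Both new bonds join carbon to oxygen. O2 is now bonded to C9, and O8 is now bonded to C5. O2-C5 drops to a single bond. C9-N7 is drawn triple on the left and double on the right. The formal charges on N7 and O8 are gone. C5 now holds four different groups: O2, O8, the difluoromethyl group and the trifluoromethyl group.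

As drawn, from left to right, this step is a 1,3-dipolar cycloaddition of a nitrile oxide to a carbonyl group.

Next I want energies and bond orders, and I fix my terms for them. Barriers are counted from the complex of the two partners; unless something else is named they are given in electronic energy, in the gas phase, at B3LYP-D3(BJ)/def2-SVP. The bond orders are of Wiberg's kind, in the IAO basis and the charges are IAO charges. Along the path the bonds change in one stage.

I keep my eye on C9 and O2, and on O8 and C5. Where does the transition state lie? The transition state comes at 41% of the stretch of the path in which the bonds change. How high is that point, and how long are C9-O2 and O8-C5 there? 41% into the stretch of the path in which the bonds change, the electronic energy at B3LYP-D3(BJ)/def2-SVP in the gas phase stands at 14.4 kcal/mol above the complex of the two partners; C9-O2 is 1.97 Å long (bond order 0.30), O8-C5 is 2.11 Å long (0.29).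

I write the climb down at both levels: a barrier in electronic energy above the complex of the two partners at B3LYP-D3(BJ)/def2-SVP in the gas phase that comes to 14.4 kcal/mol, and beside it a barrier in electronic energy above the complex of the two partners at ωB97M-V/def2-TZVP//B3LYP-D3(BJ)/def2-SVP in the gas phase that comes to 15.0 kcal/mol.

How far have the two forming bonds come at the transition state? The two forming bonds have made 29% of their change in bond order at the transition state, on average: by that measure (under 40% early, over 60% late) it is early; where it lies on the way, in per cent of the stretch, is another measure.

I go on along the path and look again at C9 and O2, then at O8 and C5. 96% into the stretch of the path in which the bonds change, the electronic energy at B3LYP-D3(BJ)/def2-SVP in the gas phase stands at 20.7 kcal/mol below the complex of the two partners; C9-O2 is 1.41 Å long (bond order 0.99), O8-C5 is 1.56 Å long (0.85). The point at 96% of that stretch is not the path's end: its energy stands 10.5 kcal/mol above the minimum at the product end of the path. The calculation gives a reaction energy of -31.2 kcal/mol in electronic energy between the minima at the two ends of the path at B3LYP-D3(BJ)/def2-SVP in the gas phase. On the same geometries the more reliable ωB97M-V/def2-TZVP gives this step a reaction energy of -39.9 kcal/mol.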